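`Clc1cccc(C(c2cccc(Cl)c2)[S@H+:9][SiH2-:2])c1>>Clc1cccc(C(c2cccc(Cl)c2)[S:9][SiH3:2])c1`

`COCC(COC)[S@@H+:9][SiH2-:2]>>COCC(COC)[S:9][SiH3:2]`

As drawn, from left to right, either reaction is a shift of a hydrogen from sulfur to silicon in the Lewis adduct of a silylene with a single thiol molecule, the second half of the insertion into the S-H bond, computed in the gas phase.

One thing differs between the two drawings: the pair of groups on the carbon bound to sulfur S9. The 3-chlorophenyl member has two 3-chlorophenyl rings on that carbon, each a six-membered ring with its chlorine meta to the ring atom attached there. The methoxymethyl member has two methoxymethyl groups in the same place, each a methylene linked through oxygen to a methyl. That carbon also holds one hydrogen in both members.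

Note to self on position: the changed groups stand one carbon away from S9, the atom that gives up H9, and two carbons away from Si2's neighbour on the sulfur side is the wrong way to count, so keep it simple: the carbon lies between them and S9.

Everything else is common to the two reactants. S9 has three bonds, to that carbon, to silicon Si2 and to hydrogen H9, and carries a formal plus charge. Si2 carries a formal minus charge and has two hydrogens of its own besides its bond to S9.

The bond changes are the same for both: Si2-H9 forms and S9-H9 breaks, in the same step. Each product is a neutral sulfide: S9 has two bonds, one to the carbon with the changed groups and one to Si2, and Si2 now holds three hydrogens, the former H9 among them.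

Each structure is optimised at B3LYP-D3(BJ)/def2-SVP, and the harmonic frequencies are computed on it at the same level; for either member a barrier is the height above the reactant at its lowest located minimum; the level B3LYP-D3(BJ)/def2-SVP and the gas phase apply to every barrier here; gaps of 1.0 kcal/mol or less are left uncalled; 298.15 K and 1 atm, ideal gas, are the conditions of the free energies.

The 3-chlorophenyl member's barrier stands at 15.4 kcal/mol and the methoxymethyl member's at 17.8 kcal/mol in electronic energy: the two lie 2.4 kcal/mol apart, and the 3-chlorophenyl member has the lower barrier.

For the 3-chlorophenyl member the barrier in free energy is 12.5 kcal/mol, for the methoxymethyl member it is 15.3 kcal/mol; between the two lies a gap of 2.8 kcal/mol, the 3-chlorophenyl member being the lower.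

The 3-chlorophenyl member's barrier moves by -2.9 kcal/mol from electronic energy to free energy, the methoxymethyl member's by -2.5 kcal/mol; taken as the methoxymethyl member's barrier less the 3-chlorophenyl member's, the gap is +2.4 kcal/mol in electronic energy and +2.8 kcal/mol in free energy, a move of 0.4 kcal/mol.

With 123 pairs of 117 reactions of this class counted, the same change of the kind of energy moves a barrier by 2.3 kcal/mol in the median and a pair's gap by 0.4 kcal/mol, sizes without sign; eight of ten gaps move by 0.9 kcal/mol or less; the order that is called in electronic energy, in 50 pairs, stands in free energy in 41, is turned round in none and is too close to call in 9; this pair is among those counted.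

As for a further pair of this class, take the gap in electronic energy as the estimate of the gap in free energy, usually to within 0.9 kcal/mol; the barriers themselves move at least twice as far: 2.3 kcal/mol in the median against 0.4 kcal/mol; how true the harmonic treatment is lies outside these numbers.

With 0.4 kcal/mol, the move of this pair's gap lies within the allowance of 0.9 kcal/mol; the pair's order holds: the 3-chlorophenyl member has the lower barrier in electronic energy and in free energy.

How often such an estimate holds was counted on some computed cases of the class; for further cases it may hold less often.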